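Problem. A four-membered peroxide ring rearranges within one molecule: `C[O:9][C:4]1(C)O[O:2][C:3]1(C)C>>C[O:9][C:3](C)(C)[C:4]1(C)O[O:2]1`. How high is the barrier of this step, and where between the two sides does its transition state stand? The convention for the answer is this: unless something else is named, an energy here is an electronic energy at B3LYP-D3/TZVP in the gas phase, and a barrier is counted from the reactant as the data set optimised it on its own. Bond orders and charges are ours, at B3LYP-D3(BJ)/def2-SVP on the geometries of the RGD1 data set; the energies are that set's own, at B3LYP-D3/TZVP; the set assigned the saddle point to this reaction with a trained classifier, and it reports no path followed from it at a DFT level.

Solution. The drawn structures give the bookkeeping. In the reactant `C[O:9][C:4]1(C)O[O:2][C:3]1(C)C`, C3 and C4 are neighbours in a ring of four atoms whose other two members are the peroxide oxygens. O2 is bonded to C3, which bears two methyl groups. C4 bears one methyl group, the other ring oxygen and the methoxy oxygen O9. In the product `C[O:9][C:3](C)(C)[C:4]1(C)O[O:2]1`, C4 sits in a ring of three atoms with both peroxide oxygens, and O9 is bonded to C3. Four bonds therefore change: C4-O2 forms, C3-O9 forms, C4-O9 breaks and C3-O2 breaks. C3 and C4 are bonded to each other on both sides, so the two oxygens exchange places across that bond, and the reacting atoms C3, C4, O2 and O9 make up a ring of four at the transition state.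

What kind of transition state is this? The forecaster reasoned that the loss of C3-O2 would cost least if C3 took up positive charge, which its two methyl groups should help it to carry. The forecaster pictured O9 as a bridge between the two carbons, so that its bond to C4 should loosen as C3 grew short of electrons. It reasoned that the bond from C3 to the peroxide oxygen was the hard part, and it expected that bond to be stretched well past a normal length. C4-O9 was expected to be stretched somewhat less.

The geometry of the saddle point speaks to both distances. On the methoxy bond: the blind forecast of 1.90 Å for C4-O9 at the transition state came out 0.22 Å too long. On the peroxide bond: the forecast of 2.15 Å for C3-O2 came out 0.29 Å too short. The two forming contacts complete the ring, and C4-O2 at the transition state, 2.00 Å, is longer than C3-O9, 1.89 Å.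

How far has each bond changed? A definition is needed here: by bond order is meant the Wiberg bond order in the IAO basis, by charge the IAO charge, at B3LYP-D3(BJ)/def2-SVP on the data set's geometries. For the two breaking bonds, C3-O2 has made 85% of its change in bond order at the transition state, and C4-O9 has made 40% of its change in bond order. For the two forming bonds, C3-O9 has made 42% of its change in bond order, and C4-O2 has made 16% of its change in bond order. The methoxy oxygen is shared between the two carbons: at the transition state, C3-O9 and C4-O9 are about equally far along. The charges show where the loss of C3-O2 has left electron density, with a charge of -0.51 e on O2 at the transition state and a charge of 0.27 e on C3. Over the whole ring, the four forming and breaking bonds have made 46% of their change in bond order on average, and the saddle point is central.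

How high is the barrier? The forecaster argued that breaking a carbon-oxygen bond in a tight bicyclic-like arrangement would be costly. It expected no great driving force either, since it judged the small ring of the product to be costly in itself. The calculation gives a barrier of 65.3 kcal/mol in electronic energy at B3LYP-D3/TZVP in the gas phase (above the reactant as the data set optimised it on its own). On this height: the blind forecast of 38.0 kcal/mol for the barrier in electronic energy at B3LYP-D3/TZVP in the gas phase (above the reactant as the data set optimised it on its own) came out 27.3 kcal/mol too low. The balance of the two sides is a reaction energy in electronic energy at B3LYP-D3/TZVP in the gas phase (between the molecules of the two sides, each as the data set optimised it on its own) that comes to 0.4 kcal/mol. The back reaction accordingly has a reverse barrier in electronic energy at B3LYP-D3/TZVP in the gas phase (above the product as the data set optimised it on its own) that comes to 64.9 kcal/mol.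

In short: a barrier of 65.3 kcal/mol in electronic energy at B3LYP-D3/TZVP in the gas phase (above the reactant as the data set optimised it on its own); a central transition state.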